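The 2-fluorophenyl member is drawn as `Fc1ccccc1[C@H:9]1[CH:8]=[CH:6][CH2:2][N:7]=[N:5]1>>Fc1ccccc1/[CH:9]=[CH:8]/[CH:6]=[CH2:2].[N:7]#[N:5]`, and the methyl member as `C[C@H:9]1[CH:8]=[CH:6][CH2:2][N:7]=[N:5]1>>C/[CH:9]=[CH:8]/[CH:6]=[CH2:2].[N:7]#[N:5]`.

The pair shown is made of two reactions of a single class: from left to right as drawn, a retro-Diels-Alder loss of dinitrogen from a 3,6-dihydropyridazine to a diene each time.

Both members start from the same kind of ring, six atoms in all: C9, C8, C6, C2, N7 and N5 in that sequence, closed by the bond from N5 to C9. In both, C8-C6 and N7-N5 are drawn as double bonds. The left-hand side of each reaction is this one ring molecule. The right-hand side is two molecules: a diene with the open carbon chain C9, C8, C6, C2, and dinitrogen, made of N7 and N5.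

Two bonds break, C9-N5 and C2-N7, and with them the ring is gone and neither nitrogen is bonded to carbon. C8-C6 drops to a single bond. C9-C8 rises to a double bond, and C6-C2 does too, with C2 as a methylene end. N7-N5 rises to a triple bond.

The one group that is changed is the group on C9: a 2-fluorophenyl ring in the 2-fluorophenyl member, a methyl group in the methyl member. On the left-hand side it sits directly on C9, one of the ring atoms whose bonds change. On the right-hand side it sits on that same carbon, at the end of the diene opposite C2.

Right-hand side less left-hand side, taken between the separate, relaxed molecules of the two sides: that is either member's reaction energy; which member has the lower, that is the more negative, reaction energy is said only for differences above 1.0 kcal/mol; neither the level nor the medium changes: each number is a reaction energy at B3LYP-D3(BJ)/def2-SVP in the gas phase; the structures of reactants and products were optimised once, at B3LYP-D3(BJ)/def2-SVP, and their harmonic frequencies come from that level too; a molecule's zero-point-corrected energy takes in, beside the electronic energy, the energy that its harmonic vibrations keep at absolute zero.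

The reaction energies in electronic energy are -37.4 kcal/mol (the 2-fluorophenyl member) and -33.0 kcal/mol (the methyl member); the difference comes to 4.4 kcal/mol, and the lower value belongs to the 2-fluorophenyl member.

In the zero-point-corrected energy the reaction energy of the 2-fluorophenyl member is -41.1 kcal/mol and that of the methyl member -37.3 kcal/mol: the 2-fluorophenyl member is lower in reaction energy by 3.8 kcal/mol.

On paper, the methyl member's reaction forwards and the 2-fluorophenyl member's backwards add up to an exchange, whose energy is the methyl member's reaction energy less the 2-fluorophenyl member's.

As the kind of energy changes, the 2-fluorophenyl member's reaction energy shifts by -3.7 kcal/mol, the methyl member's by -4.3 kcal/mol; the difference was +4.4 kcal/mol and becomes +3.8 kcal/mol: a change of 0.6 kcal/mol.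

From 253 reactions of this class 315 pairs were formed and counted: this change of the kind of energy shifts a reaction energy by 4.0 kcal/mol and the difference within a pair by 0.2 kcal/mol, median sizes; in eight pairs out of ten the difference changes by at most 0.4 kcal/mol; 240 pairs can be ranked in electronic energy, and in the zero-point-corrected energy the ranking is unchanged in 230, reversed in none and lost, as too close, in 10; this pair is part of that count.

For a pair of the class that was not counted, estimate the difference in the zero-point-corrected energy by the one in electronic energy; eight times out of ten the two lie within 0.4 kcal/mol; the ranking is kept in 230 of 240 ranked pairs; the 0.2 kcal/mol of a difference compares with 4.0 kcal/mol for a reaction energy on its own: at least double; whether the harmonic treatment is right in itself, these counts do not say.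

The rule, applied to this pair, misses by 0.6 kcal/mol, outside the 0.4 kcal/mol allowed; in electronic energy as in the zero-point-corrected energy, the lower reaction energy belongs to the 2-fluorophenyl member.

How often such an estimate holds was counted on some computed cases of the class; for further cases it may hold less often.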